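Two bonds concern us in `CCC/[CH:2]=[CH:6]/[CH2:7][N:3]=[N+:4]=[N-:5]>>CCC[C@@H:2]([CH:6]=[CH2:7])[N:5]=[N+:4]=[N-:3]`: N5-C2 forms and N3-C7 breaks. On the left N3 is the azide nitrogen bonded to carbon and N5 stands at the free end; on the right the two have traded places, with N5 on C2, the carbon that carries the propyl chain. Along the carbon chain, C7-C6 rises to a double bond and C6-C2 drops to a single bond.

As drawn, from left to right, this step is a [3,3]-sigmatropic shift of an allylic azide (Winstein rearrangement).

How high is the saddle point between these two structures? When we say the barrier of this step, which number do we mean? Does that number stay put as we change the kind of energy, and as we change the level on the same geometries?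

Let us fix a convention on the board: what follows is electronic energy at ωB97M-V/def2-TZVP on geometries from B3LYP-D3(BJ)/def2-SVP in the gas phase wherever nothing else is named, with each barrier counted from the reactant at its lowest located minimum. For this saddle point the calculation gives a barrier in electronic energy above the reactant at its lowest located minimum at ωB97M-V/def2-TZVP//B3LYP-D3(BJ)/def2-SVP in the gas phase that comes to 26.2 kcal/mol.

Now we walk through the kinds of energy, beginning from that bare electronic figure. With zero-point energy included, we arrive at a barrier in electronic energy with zero-point energy above the reactant at its lowest located minimum at ωB97M-V/def2-TZVP//B3LYP-D3(BJ)/def2-SVP in the gas phase that comes to 25.1 kcal/mol. Next comes enthalpy, with a barrier in enthalpy above the reactant at its lowest located minimum at ωB97M-V/def2-TZVP//B3LYP-D3(BJ)/def2-SVP in the gas phase that comes to 24.7 kcal/mol. Free energy then gives a barrier in free energy (harmonic, 1 atm) above the reactant at its lowest located minimum at ωB97M-V/def2-TZVP//B3LYP-D3(BJ)/def2-SVP in the gas phase that comes to 26.6 kcal/mol. Treating the low modes after Grimme, we write down a barrier in free energy (low modes after Grimme, 1 atm) above the reactant at its lowest located minimum at ωB97M-V/def2-TZVP//B3LYP-D3(BJ)/def2-SVP in the gas phase that comes to 26.0 kcal/mol.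

The standard state of a dissolved species is the reference concentration, a fixed amount of substance per volume, at which its free energy is quoted, in place of a reference pressure. Moving to that reference, the harmonic treatment gives a barrier in free energy (harmonic, 1 M) above the reactant at its lowest located minimum at ωB97M-V/def2-TZVP//B3LYP-D3(BJ)/def2-SVP in the gas phase that comes to 26.6 kcal/mol. With the low modes after Grimme, the same reference gives a barrier in free energy (low modes after Grimme, 1 M) above the reactant at its lowest located minimum at ωB97M-V/def2-TZVP//B3LYP-D3(BJ)/def2-SVP in the gas phase that comes to 26.0 kcal/mol.

We can also take these steps on the geometry's own level. Going from electronic energy to electronic energy with zero-point energy at B3LYP-D3(BJ)/def2-SVP in the gas phase lowers the barrier, counted from the reactant at its lowest located minimum, by 1.1 kcal/mol. In the same way, going from electronic energy to enthalpy at B3LYP-D3(BJ)/def2-SVP in the gas phase lowers the barrier, counted from the reactant at its lowest located minimum, by 1.5 kcal/mol. For free energy, going from electronic energy to free energy (harmonic, 1 atm) at B3LYP-D3(BJ)/def2-SVP in the gas phase moves the barrier, counted from the reactant at its lowest located minimum, by 0.4 kcal/mol, which counts as about the same.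

Now we hold the geometries and change only the level. On the geometries optimised at B3LYP-D3(BJ)/def2-SVP, the saddle point's and those of the minima on both sides, the barrier in electronic energy above the reactant at its lowest located minimum in the gas phase comes to 23.9 kcal/mol at B3LYP-D3(BJ)/def2-SVP, 21.1 kcal/mol at B3LYP-D3(BJ)/6-31G(d), 26.8 kcal/mol at M06-2X/def2-TZVP, 27.0 kcal/mol at PBE0-D3(BJ)/def2-SVP and 26.2 kcal/mol at ωB97M-V/def2-TZVP.

We compare each with the geometry's own level, taking the same functional to begin with: set against B3LYP-D3(BJ)/def2-SVP, B3LYP-D3(BJ)/6-31G(d)//B3LYP-D3(BJ)/def2-SVP lowers the barrier, counted from the reactant at its lowest located minimum, by 2.8 kcal/mol, both in electronic energy in the gas phase. Alongside that, set against B3LYP-D3(BJ)/def2-SVP, PBE0-D3(BJ)/def2-SVP//B3LYP-D3(BJ)/def2-SVP raises the barrier, counted from the reactant at its lowest located minimum, by 3.1 kcal/mol, both in electronic energy in the gas phase. In the same comparison, set against B3LYP-D3(BJ)/def2-SVP, M06-2X/def2-TZVP//B3LYP-D3(BJ)/def2-SVP raises the barrier, counted from the reactant at its lowest located minimum, by 2.9 kcal/mol, both in electronic energy in the gas phase.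

Where does the step lead once the saddle point is passed? The step shows a reaction energy of 0.2 kcal/mol in electronic energy between the minima at the two ends of the path at B3LYP-D3(BJ)/def2-SVP in the gas phase. It also shows a reaction energy of -0.4 kcal/mol in electronic energy between the minima at the two ends of the path at ωB97M-V/def2-TZVP//B3LYP-D3(BJ)/def2-SVP in the gas phase.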